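Exam question: for this one step, how high is the barrier at each level of theory, and how far does each level stand from the level at which the geometry was found?

The ring of atoms in which the bonds change is, at the saddle point of `CC[N+:6](=[CH2:1])[O-:8].Cl[C:3]#[CH:7]>>CC[N:6]1[CH2:1][CH:7]=[C:3](Cl)[O:8]1`, made up of five atoms: C1, N6, O8, C3 and C7. As drawn, from left to right, this step is a 1,3-dipolar cycloaddition of a nitrone to an alkyne. On the left, N6 bears the ethyl group and a positive formal charge; a double bond joins it to the methylene carbon C1, and a single bond joins it to O8, which bears a negative formal charge. In the other molecule C3 carries the chlorine, C7 carries the hydrogen, and a triple bond joins the two. Two bonds form: C1-C7 and O8-C3. C1-N6 drops to a single bond, and C7-C3 drops to a double bond. In the product the chlorine stays on C3, now bound to O8.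

The saddle point and the minima on both sides were optimised at B3LYP-D3(BJ)/def2-SVP in the gas phase, and every other level is a single point on those geometries. How high is the barrier at that level and at the others? What reaction energy does each level give? How far does each barrier stand from that of the geometry's own level?

Energies are given in electronic energy at B3LYP-D3(BJ)/def2-SVP in the gas phase and a barrier is counted from the separated molecules, unless something else is named. The geometry's own level gives a barrier of 8.0 kcal/mol at B3LYP-D3(BJ)/def2-SVP in the gas phase, in electronic energy, above the separated molecules. Two single points share one basis set. The calculation has a barrier of 13.0 kcal/mol at B3LYP/6-31G(d)//B3LYP-D3(BJ)/def2-SVP in the gas phase, in electronic energy, above the separated molecules for the one. For the other it has a barrier of 6.8 kcal/mol at B3LYP-D3(BJ)/6-31G(d)//B3LYP-D3(BJ)/def2-SVP in the gas phase, in electronic energy, above the separated molecules. Three other single points remain. The next of them gives a barrier of 10.1 kcal/mol at PBE0-D3(BJ)/def2-TZVP//B3LYP-D3(BJ)/def2-SVP in the gas phase, in electronic energy, above the separated molecules. Then comes a barrier of 10.7 kcal/mol at ωB97X-D/def2-SVP//B3LYP-D3(BJ)/def2-SVP in the gas phase, in electronic energy, above the separated molecules. The third of them yields a barrier of 11.2 kcal/mol at M06-2X/6-311+G(d,p)//B3LYP-D3(BJ)/def2-SVP in the gas phase, in electronic energy, above the separated molecules.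

Now the two ends of the path, in the same order. The geometry's own level has a -54.8 kcal/mol reaction energy at B3LYP-D3(BJ)/def2-SVP in the gas phase, in electronic energy, between the separate, relaxed molecules of the two sides. The pair with the shared basis set gives a -53.6 kcal/mol reaction energy at B3LYP/6-31G(d)//B3LYP-D3(BJ)/def2-SVP in the gas phase, in electronic energy, between the separate, relaxed molecules of the two sides and a -58.6 kcal/mol reaction energy at B3LYP-D3(BJ)/6-31G(d)//B3LYP-D3(BJ)/def2-SVP in the gas phase, in electronic energy, between the separate, relaxed molecules of the two sides. Next stands a -57.6 kcal/mol reaction energy at PBE0-D3(BJ)/def2-TZVP//B3LYP-D3(BJ)/def2-SVP in the gas phase, in electronic energy, between the separate, relaxed molecules of the two sides. Then comes a -59.6 kcal/mol reaction energy at ωB97X-D/def2-SVP//B3LYP-D3(BJ)/def2-SVP in the gas phase, in electronic energy, between the separate, relaxed molecules of the two sides. The third of the remaining levels yields a -55.6 kcal/mol reaction energy at M06-2X/6-311+G(d,p)//B3LYP-D3(BJ)/def2-SVP in the gas phase, in electronic energy, between the separate, relaxed molecules of the two sides.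

That leaves the shifts of the barrier against the geometry's own level, level by level. For the pair with the shared basis set, going from B3LYP-D3(BJ)/def2-SVP to B3LYP/6-31G(d)//B3LYP-D3(BJ)/def2-SVP, in electronic energy in the gas phase, raises the barrier, counted from the separated molecules, by 5.0 kcal/mol. Likewise, going from B3LYP-D3(BJ)/def2-SVP to B3LYP-D3(BJ)/6-31G(d)//B3LYP-D3(BJ)/def2-SVP, in electronic energy in the gas phase, lowers the barrier, counted from the separated molecules, by 1.2 kcal/mol. Of the other three, going from B3LYP-D3(BJ)/def2-SVP to PBE0-D3(BJ)/def2-TZVP//B3LYP-D3(BJ)/def2-SVP, in electronic energy in the gas phase, raises the barrier, counted from the separated molecules, by 2.1 kcal/mol. Next, going from B3LYP-D3(BJ)/def2-SVP to ωB97X-D/def2-SVP//B3LYP-D3(BJ)/def2-SVP, in electronic energy in the gas phase, raises the barrier, counted from the separated molecules, by 2.7 kcal/mol. Finally, going from B3LYP-D3(BJ)/def2-SVP to M06-2X/6-311+G(d,p)//B3LYP-D3(BJ)/def2-SVP, in electronic energy in the gas phase, raises the barrier, counted from the separated molecules, by 3.2 kcal/mol.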